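Start with the drawing: `FC(F)(F)[C:1]#[N+:9][N-:5]c1ccccc1.C1CC1[C:4]#[CH:6]>>FC(F)(F)[c:1]1[n:9][n:5](-c2ccccc2)[cH:6][c:4]1C1CC1`. On the left partner, C1 carries the trifluoromethyl group and is joined to N9 by a triple bond. N9 bears the formal plus charge. Next to it sits N5, which bears the formal minus charge and carries the phenyl group. On the right partner, C4 carries the cyclopropyl group and is joined by a triple bond to C6, the end carbon, which keeps its hydrogen. Two bonds form, C1-C4 and N5-C6, so a ring of five atoms closes in the product. In that ring the trifluoromethyl and cyclopropyl groups stand on neighbouring carbons, and the phenyl group stays on N5.

The step drawn here, read from left to right, is a 1,3-dipolar cycloaddition of a nitrile imine to an alkyne.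

The search for the saddle point was done at B3LYP-D3(BJ)/def2-SVP in the gas phase, and the minima on both sides were optimised there too. At the saddle point the reacting atoms C1, N9, N5, C6 and C4 form a ring of five atoms. Every other level here is a single point on those optimised structures. A synthetic chemist who picks a barrier out of a paper has some plain questions. How far does the number differ from level to level? Which way does each single point take it? And what becomes of the reaction energy?

For the numbers that come now, unless the sentence names something else, read every energy as electronic energy at B3LYP-D3(BJ)/def2-SVP in the gas phase and every barrier as measured from the complex of the two partners.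

Start with the shifts, taking the B3LYP levels in turn. For the first single point, with B3LYP-D3(BJ)/def2-SVP as the reference, B3LYP/6-31G(d)//B3LYP-D3(BJ)/def2-SVP gives a barrier, counted from the complex of the two partners, that is 1.5 kcal/mol higher, in electronic energy in the gas phase. Keeping that basis set and moving to the second single point, with B3LYP-D3(BJ)/def2-SVP as the reference, B3LYP-D3(BJ)/6-31G(d)//B3LYP-D3(BJ)/def2-SVP gives a barrier, counted from the complex of the two partners, that is 1.3 kcal/mol lower, in electronic energy in the gas phase. The third single point changes to another functional on the original basis set, and here with B3LYP-D3(BJ)/def2-SVP as the reference, ωB97X-D/def2-SVP//B3LYP-D3(BJ)/def2-SVP gives a barrier, counted from the complex of the two partners, that is 2.4 kcal/mol higher, in electronic energy in the gas phase.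

Now the barriers themselves, for the same step and the same structures: on the geometries optimised at B3LYP-D3(BJ)/def2-SVP, the saddle point's and those of the minima on both sides, the barrier in electronic energy above the complex of the two partners in the gas phase comes to 9.9 kcal/mol at B3LYP-D3(BJ)/def2-SVP, 11.4 kcal/mol at B3LYP/6-31G(d), 8.6 kcal/mol at B3LYP-D3(BJ)/6-31G(d) and 12.3 kcal/mol at ωB97X-D/def2-SVP.

The other end of the path comes next, the product ring against the starting complex. The step carries a -105.4 kcal/mol reaction energy at B3LYP-D3(BJ)/def2-SVP in the gas phase, in electronic energy, between the minima at the two ends of the path. The first single point carries a -102.5 kcal/mol reaction energy at B3LYP/6-31G(d)//B3LYP-D3(BJ)/def2-SVP in the gas phase, in electronic energy, between the minima at the two ends of the path. The second carries a -105.7 kcal/mol reaction energy at B3LYP-D3(BJ)/6-31G(d)//B3LYP-D3(BJ)/def2-SVP in the gas phase, in electronic energy, between the minima at the two ends of the path. The third carries a -116.5 kcal/mol reaction energy at ωB97X-D/def2-SVP//B3LYP-D3(BJ)/def2-SVP in the gas phase, in electronic energy, between the minima at the two ends of the path. Outside that comparison, ωB97M-V/def2-TZVP, which benchmarks usually find more accurate, gives this step a reaction energy of -110.3 kcal/mol on the same geometries. ωB97M-V/def2-TZVP also gives this step a barrier of 12.6 kcal/mol, though there it is not clearly the better level.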